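Read off the drawn reaction, `O=[c:7]1[o:3][n:8][c:2](-[c:1]2ccc(-c3cccc(Cl)c3)cc2)[o:4]1>>O=[C:7]=[O:3].Clc1cccc(-c2cc[c:1]([N:8]=[C:2]=[O:4])cc2)c1`, the one substituent on the reacting atoms is an aryl group, and it stands on C2. That group is attached through C1, a carbon of a benzene ring. The two ring positions next to C1 carry hydrogen, and the position para to C1 carries a second benzene ring. This second ring bears a chlorine, meta to the bond that joins the two rings, and the chlorine lies outside the set of reacting atoms. N8, O3 and O4 carry no substituent outside the five-membered ring, and C7 carries one exocyclic carbonyl oxygen. As drawn, from left to right, this step is a loss of carbon dioxide from a dioxazolone to an isocyanate (the Lossen type).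

The five-membered ring of the reactant runs C7, O3, N8, C2, O4 and back to C7. C7 thus stands between the two ring oxygens, O3 is joined to N8, and O4 is joined to C2. The ring also holds one carbon-nitrogen double bond, and the isocyanate on the right holds one as well.

Two molecules stand on the right of the arrow. Carbon dioxide takes C7, O3 and the carbonyl oxygen. The isocyanate takes N8, C2 and O4, along with the whole biaryl unit. On the left the aryl group is bound to C2; on the right it is bound to N8. C1-N8 forms. C1-C2 breaks. N8-O3 breaks. C7-O4 breaks. Of the three breaking bonds, two lie in the five-membered ring, and the third joins that ring to the aryl group. With both ring bonds gone, the ring has come apart into two molecules. O3-C7 rises to a double bond, which completes carbon dioxide. C2-O4 rises to a double bond, which completes the isocyanate group on N8.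

The drawings fix this list of changes and the two ends of the path. How much of each change has taken place at a point between those ends lies outside what a drawing shows. The question for the path concerns the four bonds C1-N8, C1-C2, N8-O3 and C7-O4, and the share of its change that each has made at the saddle point.

At B3LYP-D3(BJ)/def2-SVP in the gas phase: electronic energies, counted from the minimum at the reactant end of the path; a bond's progress is the share made of its change in Wiberg bond order between the path's two ends. This step's barrier is 42.2 kcal/mol and its reaction energy -45.7 kcal/mol. At the saddle point C1-N8 measures 2.14 Å (bond order 0.18), C1-C2 measures 1.53 Å (bond order 0.85), N8-O3 measures 1.94 Å (bond order 0.35) and C7-O4 measures 2.07 Å (bond order 0.23). The 206 steps of its class, computed alike, have a median of 45% for how far the four forming and breaking bonds have come at the saddle point, and eight of ten lie between 44% and 46%; here it is 45% on the mean: this step lies at that median. These steps split at their median reaction energy, -46.1 kcal/mol: the more downhill half has its saddle points at a median of 45%, the other half at 45%: within a point of each other: in this class the two halves do not part; this step is of the less downhill half. Three classes, computed alike and ordered by their median reaction energies, each with that median and, behind it, the median of how far the bonds have come at its saddle points: this step's own class, 206 steps: -46.1 kcal/mol, 45%; 39 steps of the kind a 1,3-dipolar cycloaddition of a nitrone to an imine: -12.6 kcal/mol, 44%; 38 steps of the kind an uncatalysed transfer of two hydrogens from an alcohol to an imine: +2.2 kcal/mol, 52%. On a next step of this step's class allow for one point to either side of the class's median: eight of ten or more of its steps lie within that.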